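`F[C:5]([CH:7]=[CH2:1])=[CH2:9].O=[N+]([O-])[CH:6]=[CH2:8]>>O=[N+]([O-])[C@@H:6]1[CH2:9][C:5](F)=[CH:7][CH2:1][CH2:8]1`

`F[C:5]([CH:7]=[CH2:1])=[CH2:9].CN(C)C(=O)[CH:6]=[CH2:8]>>CN(C)C(=O)[C@@H:6]1[CH2:9][C:5](F)=[CH:7][CH2:1][CH2:8]1`

The two reactions shown share their class: either one, taken from left to right as drawn, is a Diels-Alder reaction.

Single change between the two structures: the group on C6, a nitro group in the nitro member and a dimethylcarbamoyl group in the dimethylcarbamoyl member. The left-hand side of each reaction holds two separate molecules. One is the same in both members, the diene `[CH2:1]=[CH:7][C:5](=[CH2:9])F`, with fluorine on C5 and the double bonds C1-C7 and C5-C9. The other is the partner with the double bond C8-C6 and the changed group on C6: `[CH2:8]=[CH:6][N+](=O)[O-]` in the nitro member, `[CH2:8]=[CH:6]C(=O)N(C)C` in the dimethylcarbamoyl member. The right-hand side holds one molecule, `O=[N+]([O-])[C@H:6]1[CH2:8][CH2:1][CH:7]=[C:5](F)[CH2:9]1` or `CN(C)C(=O)[C@H:6]1[CH2:8][CH2:1][CH:7]=[C:5](F)[CH2:9]1`, with a six-membered ring that runs C1, C8, C6, C9, C5, C7. For both members the right-hand side has two bonds that the left-hand side lacks, the single bonds C1-C8 and C9-C6. The double bonds C1-C7, C5-C9 and C8-C6 are gone, each drawn single on the right, and C7-C5, single on the left, is drawn double there. Worth keeping in mind: on both sides the changed group is bonded directly to C6, one of the atoms whose bonds change, and it stands one bond away from C8 and, on the right, from C9.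

A reaction energy is, for both members, the difference between the separate, relaxed molecules of the two sides, left-hand side subtracted from right-hand side; at neither level is a structure relaxed again: reactants and products stand as optimised at B3LYP-D3(BJ)/def2-SVP; two reaction energies within 1.0 kcal/mol of each other are too close to call; otherwise the more negative one is named as the lower; only the level changes; the reaction energies stay electronic and in the gas phase.

At B3LYP-D3(BJ)/def2-SVP the reaction energy of the nitro member is -50.4 kcal/mol and that of the dimethylcarbamoyl member -47.3 kcal/mol, so that the nitro member lies 3.1 kcal/mol lower.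

Taken at B3LYP-D3(BJ)/def2-TZVP, the reaction energy is -42.0 kcal/mol in the nitro member's case and -40.0 kcal/mol in the dimethylcarbamoyl member's; the two differ by 2.0 kcal/mol, with the nitro member the lower.

The dimethylcarbamoyl member's reaction energy less the nitro member's equals the energy of an exchange on paper, in which the dimethylcarbamoyl member's reaction runs forwards and the nitro member's backwards.

The shifts from B3LYP-D3(BJ)/def2-SVP to B3LYP-D3(BJ)/def2-TZVP are +8.4 kcal/mol (the nitro member) and +7.3 kcal/mol (the dimethylcarbamoyl member); the difference between the two changes by 1.1 kcal/mol, from +3.1 kcal/mol to +2.0 kcal/mol.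

For this class the count runs over 3,580 pairs, which draw on 3,825 reactions: the median shift of a reaction energy is 7.7 kcal/mol in size, the median change of a difference 0.4 kcal/mol; eight in ten differences change by 0.9 kcal/mol or less; a lower member can be named at B3LYP-D3(BJ)/def2-SVP in 2,304 pairs: at B3LYP-D3(BJ)/def2-TZVP the same member is lower in 2,049, the other in 27, and the call is too close in 228; that count includes this pair.

For a pair of the class that was not counted, the difference at B3LYP-D3(BJ)/def2-TZVP can be put equal to the one at B3LYP-D3(BJ)/def2-SVP, a rule that is off by 0.9 kcal/mol or less eight times out of ten; the ranking is kept in 2,049 of 2,304 ranked pairs; single reaction energies are shifted at least twice as much, 7.7 kcal/mol against 0.4 kcal/mol in the median; what is measured is the change of level, not the error of either level.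

Held against that rule, this pair's difference changes by 1.1 kcal/mol, outside the rule's 0.9 kcal/mol; the nitro member stays the lower member, at B3LYP-D3(BJ)/def2-SVP and at B3LYP-D3(BJ)/def2-TZVP.

How often such an estimate holds was counted on some computed cases of the class; for further cases it may hold less often.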